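Two hydroxyl groups sit on one carbon of one molecule, and two nitrogens sit on the central carbon of the other: `O[CH2:8]O.N=[C:2]=[N:7]CN>>[H]/N=[C:2](/[NH:7]CN)[CH:8](O)O`. This step is classed by the bonds that change in it: a carbon-carbon bond forms, a hydrogen-nitrogen bond forms, a carbon-hydrogen bond breaks and a carbon-nitrogen double bond becomes a single bond; the other members are steps that start from two molecules, taken from a public data set and computed anew, that share this pattern. Of a structure only the changing bonds, and which of them have an atom in common, decide on membership; 10 non-hydrogen atoms is the largest member's size. One molecule is methanediol: C8 carries both hydroxyl groups and two hydrogens, one of which is H8. The other is an open chain in which C2 stands between two nitrogens and has a double bond to each. One of these nitrogens stands at the end of the chain and bears a single hydrogen. The other, N7, bears no hydrogen as drawn; its remaining neighbour is a methylene group that carries an amino group. C2 itself bears no hydrogen. N7 and C2 are the two ends of one of those double bonds. C8-H8 breaks. C8-C2 forms, and N7-H8 forms. N7-C2 drops to a single bond. At the saddle point C8, H8, N7 and C2 form a ring of four atoms. The product is one molecule, held by the new C8-C2 bond: C2 bears C8, N7 and the end nitrogen, N7 bears the former H8, and C8 bears both hydroxyl groups and one hydrogen. The geometries come from B3LYP-D3(BJ)/def2-SVP; the barriers, electronic energies in the gas phase, count from the separated molecules. +4.8 kcal/mol: by so much this step's barrier moves from B3LYP-D3(BJ)/def2-SVP, 71.7 kcal/mol, to ωB97M-V/def2-TZVP, 76.5 kcal/mol. The 76 steps of its class computed alike show +3.7 kcal/mol in the median for that change, eight of ten between +1.5 kcal/mol and +6.8 kcal/mol: this step lies inside that span. For a next step of this class computed alike, add the class's median to its barrier at B3LYP-D3(BJ)/def2-SVP and allow 3.1 kcal/mol either way for the barrier at ωB97M-V/def2-TZVP: of the steps counted, eight of ten or more bear that out. Left as it stands, this step's 71.7 kcal/mol at B3LYP-D3(BJ)/def2-SVP lies 4.8 kcal/mol from its barrier at ωB97M-V/def2-TZVP; the sum with the median, 75.4 kcal/mol, is 1.1 kcal/mol off, within the allowance. This step belongs to the 76 steps counted.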